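`c1c(cccc1C(=O)N[C@@H](C)c1[c:7]c(c(C)cc1)N(C(=O)c1cnc2ccccn21)C[CH:2]=[CH2:3])C(F)(F)F`

The bonds to settle are C3-C7 and C3-C2, in `c1c(cccc1C(=O)N[C@@H](C)c1[c:7]c(c(C)cc1)N(C(=O)c1cnc2ccccn21)C[CH:2]=[CH2:3])C(F)(F)F>>[c:7]12c(ccc(C)c2N(C[CH:2][CH2:3]1)C(=O)c1n2ccccc2nc1)[C@@H](NC(=O)c1cccc(c1)C(F)(F)F)C`. C3-C7 is the one new bond; as drawn, nothing breaks, and C3-C2 turns into a single bond. As drawn, the step is an attack of an aryl radical on an allyl group that makes a six-membered ring. What sits on the reacting atoms? C7 is the aryl carbon carrying the unpaired electron. One ring neighbour of C7 bears the amide nitrogen, and the other bears the side chain with the stereocentre. That nitrogen also carries the allyl group: C3 is its methylene end, and C2 is the inner alkene carbon, joined through a methylene group to the nitrogen. In the product, C2 is drawn with the unpaired electron.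

Two things have to be known at the saddle point. How near does C3 come to C7, and how much has the double bond between C3 and C2 stretched? The reactant alkene has C3-C2 at 1.33 Å at the reactant end. The transition state shows C3-C7 of length 2.31 Å at the saddle, beside C3-C2 of length 1.35 Å at the saddle. And what do the same two bonds look like in the product? The computed structure shows C3-C7 at 1.52 Å at the product end, with C3-C2 measuring 1.49 Å at the product end of the path.

What remains is the energy. Here, the zero is the minimum on the reactant side, in gas-phase electronic energy. OrbMol v2 (a neural network potential) provided energies and coordinates. How high is this step? The computation gives a barrier of 5.0 kcal/mol. And where does the step come out? The ring closure comes with a reaction energy of -35.4 kcal/mol from one end of the path to the other. The barrier is that of a single starting conformer. The potential imitates ωB97M-V with def2-TZVPD.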